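`CC(C)O[C-:2]([CH:3]=[CH2:5])[N+:6]#[C:9]C`

An isopropoxy group and a vinyl group sit on the same carbon, C2, in the reactant of `CC(C)O[C-:2]([CH:3]=[CH2:5])[N+:6]#[C:9]C>>CC(C)O[C:2]1=[CH:3][CH2:5][C:9](C)=[N:6]1`. The step drawn here, read from left to right, is a 1,5-electrocyclisation of a C-vinyl nitrile ylide.

What is the reactant? It is an open chain, `[CH2:5]=[CH:3][C-:2]([N+:6]#[C:9]C)OC(C)C`. C2 carries the formal negative charge and has three neighbours: the oxygen of the isopropoxy group, C3 and N6. N6 carries the formal positive charge and a triple bond to C9. C9 bears a methyl group as its one other substituent. C3 is the inner carbon of the vinyl group, with one hydrogen, and C5 is its methylene end, doubly bonded to C3.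

Which atoms lie at the ends of this chain? Running from C5 through C3, C2 and N6 to C9, the chain has five atoms, with C5 at one end and C9 at the other. C5 bears two hydrogens and C9 the methyl group. The isopropoxy group stands on the middle atom, C2. The reactant holds no ring.

Which bonds change? One new bond, C9-C5, joins the two ends and closes the chain into a ring. C3-C5 drops to a single bond. C2-C3 rises to a double bond. No bond breaks as drawn.

What is new in the product? `C[C:9]1=[N:6][C:2](OC(C)C)=[CH:3][CH2:5]1` is a neutral five-membered ring of C2, C3, C5, C9 and N6. C5 is now a ring methylene, C9 bears the methyl group and a double bond to N6, and C2 holds the isopropoxy group on its new double bond to C3. The formal charges of the reactant are gone.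

Counted from the reactant at its lowest located minimum: electronic energies, gas phase, geometries from B3LYP-D3(BJ)/def2-SVP throughout. -2.7 kcal/mol: by so much this step's barrier moves from M06-2X/def2-TZVP, 11.0 kcal/mol, to ωB97M-V/def2-TZVP, 8.3 kcal/mol. Over 65 steps of the class, computed alike, that change has a median of -2.8 kcal/mol; its middle eight tenths run from -3.2 kcal/mol to -2.6 kcal/mol: this step lies inside that span. For a next step of this class computed alike: add the class's median to the barrier at M06-2X/def2-TZVP and allow for 0.4 kcal/mol: in eight of ten or more of these steps the sum lay that near the barrier at ωB97M-V/def2-TZVP. For this step the sum is 8.2 kcal/mol and the barrier at ωB97M-V/def2-TZVP 8.3 kcal/mol: 0.1 kcal/mol apart, within the allowance; without the median added the miss is 2.7 kcal/mol; this step is one of the 65 steps counted.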